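Start with what the drawing can be trusted for: `CC[S:9]([CH2:5][CH3:2])=[N:6]C(=O)C1CCC1>>[CH2:2]=[CH2:5].CC[S:9][NH:6]C(=O)C1CCC1`. S9 carries two ethyl groups and is double-bonded to N6, and N6 bears a carbonyl group. That carbonyl carbon is attached to a four-membered carbon ring. In the ethyl group that reacts, C5 sits on S9 and C2 carries H2. Across the arrow, H2-N6 forms, H2-C2 breaks and C5-S9 breaks, N6-S9 drops to a single bond, and C2-C5 rises to a double bond. The step drawn here, read from left to right, is a syn elimination of a sulfilimine over five centres, the nitrogen taking the beta hydrogen, giving an alkene and a sulfenamide.

What does the drawing leave open? How high is the pass between these two ends, and what does the word barrier mean when one saddle point can carry several numbers? Which kind of energy is being quoted, and from which level of theory?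

Before any figure, its terms: what follows is electronic energy at ωB97M-V/def2-TZVP on geometries from B3LYP-D3(BJ)/def2-SVP in the gas phase, with each barrier counted from the reactant at its lowest located minimum, wherever nothing else is named. For the saddle point of this step, the calculation gives a barrier of 36.0 kcal/mol in electronic energy above the reactant at its lowest located minimum at ωB97M-V/def2-TZVP//B3LYP-D3(BJ)/def2-SVP in the gas phase.

Is bare electronic energy the whole answer? It leaves the vibrations of the molecule out of account. Zero-point energy included, the step has a barrier of 32.1 kcal/mol in electronic energy with zero-point energy above the reactant at its lowest located minimum at ωB97M-V/def2-TZVP//B3LYP-D3(BJ)/def2-SVP in the gas phase. Enthalpy is the next kind to ask about, and for it the step has a barrier of 31.9 kcal/mol in enthalpy above the reactant at its lowest located minimum at ωB97M-V/def2-TZVP//B3LYP-D3(BJ)/def2-SVP in the gas phase.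

The free energy of activation is the difference in free energy between the saddle point and the reactant, that is, the enthalpy difference minus temperature times the entropy difference. The harmonic treatment gives a barrier of 31.9 kcal/mol in free energy (harmonic, 1 atm) above the reactant at its lowest located minimum at ωB97M-V/def2-TZVP//B3LYP-D3(BJ)/def2-SVP in the gas phase. Does the correction depend on the level beneath it? For the harmonic free energy, going from electronic energy to free energy (harmonic, 1 atm) at B3LYP-D3(BJ)/def2-SVP in the gas phase lowers the barrier, counted from the reactant at its lowest located minimum, by 4.1 kcal/mol. What of the low modes? Treated after Grimme, they give a barrier of 32.1 kcal/mol in free energy (low modes after Grimme, 1 atm) above the reactant at its lowest located minimum at ωB97M-V/def2-TZVP//B3LYP-D3(BJ)/def2-SVP in the gas phase. Does the standard state matter? The harmonic treatment now gives a barrier of 31.9 kcal/mol in free energy (harmonic, 1 M) above the reactant at its lowest located minimum at ωB97M-V/def2-TZVP//B3LYP-D3(BJ)/def2-SVP in the gas phase. With the low modes after Grimme, the step has a barrier of 32.1 kcal/mol in free energy (low modes after Grimme, 1 M) above the reactant at its lowest located minimum at ωB97M-V/def2-TZVP//B3LYP-D3(BJ)/def2-SVP in the gas phase.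

One doubt remains: every figure so far rests on a single level for the energy. What happens if the geometries stay and the level changes? With the saddle point and the minima on both sides kept as optimised at B3LYP-D3(BJ)/def2-SVP, the barrier in electronic energy above the reactant at its lowest located minimum in the gas phase comes to 24.9 kcal/mol at B3LYP-D3(BJ)/def2-SVP, 28.4 kcal/mol at B3LYP-D3(BJ)/6-31G(d), 31.7 kcal/mol at PBE0-D3(BJ)/def2-TZVP, 31.5 kcal/mol at ωB97X-D/6-311+G(d,p) and 36.0 kcal/mol at ωB97M-V/def2-TZVP. How large is each shift? Set against B3LYP-D3(BJ)/def2-SVP, B3LYP-D3(BJ)/6-31G(d)//B3LYP-D3(BJ)/def2-SVP raises the barrier, counted from the reactant at its lowest located minimum, by 3.5 kcal/mol; both barriers are in electronic energy in the gas phase. Next in the series, set against B3LYP-D3(BJ)/def2-SVP, PBE0-D3(BJ)/def2-TZVP//B3LYP-D3(BJ)/def2-SVP raises the barrier, counted from the reactant at its lowest located minimum, by 6.8 kcal/mol; both barriers are in electronic energy in the gas phase. And then, set against B3LYP-D3(BJ)/def2-SVP, ωB97X-D/6-311+G(d,p)//B3LYP-D3(BJ)/def2-SVP raises the barrier, counted from the reactant at its lowest located minimum, by 6.6 kcal/mol; both barriers are in electronic energy in the gas phase.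

Where does the step lead? The step shows a -6.7 kcal/mol reaction energy in electronic energy between the minima at the two ends of the path at B3LYP-D3(BJ)/def2-SVP in the gas phase. The same step shows a -1.6 kcal/mol reaction energy in electronic energy between the minima at the two ends of the path at ωB97M-V/def2-TZVP//B3LYP-D3(BJ)/def2-SVP in the gas phase.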